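Which bonds have to be made and broken in `COc1ccc([C:5]2=[CH:3][CH2:4][CH2:7]2)cc1>>COc1ccc([C:5]([CH:3]=[CH2:4])=[CH2:7])cc1`, and how high is the barrier of this step?

As drawn, from left to right, this step is an electrocyclic ring opening of a cyclobutene.

Take the bonds one at a time, by their labels. C4-C7 breaks. It is the single bond between the two methylene carbons of the four-membered ring, and it is the one bond on the list that is lost. Nothing is made between atoms that were apart in the reactant: the other three bonds on the list already exist there, each between the same two atoms, and each of them changes its order. C4-C3 rises to a double bond. C5-C7 rises to a double bond. C3-C5 drops to a single bond.

Now the reactant, atom by atom. Its four-membered ring runs C5, C3, C4, C7 and back to C5, and the one double bond of that ring is C3-C5. C5 bears the ring's only substituent, an aryl group, and carries no hydrogen. C3 carries one hydrogen. C4 and C7 carry two hydrogens each. The aryl group is a benzene ring with a methoxy group para to the carbon bonded to C5. The molecule is neutral, and no atom in it bears a formal charge. The benzene ring and the methoxy group are drawn alike on both sides of the arrow, and every bond on the list lies among the four labelled carbons.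

What is new in the product is an open chain of these four carbons, with C4 and C7 as its two terminal methylene groups and the aryl group on the inner carbon C5.

Both barriers count from the reactant at its lowest located minimum, at B3LYP-D3(BJ)/def2-SVP, with geometries and harmonic frequencies of that level, as an ideal gas at 298.15 K and 1 atm; in this class one molecule passes through the saddle point. Added here are the changes in zero-point energy and thermal enthalpy and the entropy term, which is minus the temperature times the change in entropy. A correction of -1.7 kcal/mol leads from 35.6 kcal/mol in electronic energy to 33.9 kcal/mol in free energy. 208 reactions of the class are counted: their median correction is -1.8 kcal/mol, and four of five run from -2.5 kcal/mol to -1.3 kcal/mol; here it lies inside that range. Taking 1.8 kcal/mol off the electronic barrier of each of these reactions gave the one in free energy to within 0.7 kcal/mol in at least four cases in five: the margin to keep. Here: 35.6 kcal/mol less 1.8 kcal/mol leaves 33.8 kcal/mol, against 33.9 kcal/mol computed: 0.1 kcal/mol apart, inside the margin.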